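How close can a forecast of a barrier and a transition state come when somebody sees only the structures?

Let us go through one case slowly, and begin with what the forecaster could see and what it could not. It had the drawn structures, the bonds that change, the level of theory, the medium and the question. It saw no number of the calculation: no energy, no distance, no charge. Look at what it looked at: `C[N-:9][N+:4]#[C:3]C(F)(F)F.C[C:8]#[C:7]C=O>>C[n:9]1[n:4][c:3](C(F)(F)F)[c:7](C=O)[c:8]1C`. The step drawn here, read from left to right, is a 1,3-dipolar cycloaddition of a nitrile imine to an alkyne. Partner A is `C[N-:9][N+:4]#[C:3]C(F)(F)F`, which bears C3, N4 and N9, and partner B is `C[C:8]#[C:7]C=O`, which bears C7 and C8.

Read the labels with me before anything else. In partner A the methyl group sits on N9, which bears the formal negative charge. N4 bears the formal positive charge and is joined to C3 by a triple bond, and C3 carries the trifluoromethyl group. In partner B a triple bond joins C7 and C8. C7 carries the formyl group, and C8 carries a methyl group. Two bonds form, C3-C7 and N9-C8, and they close a ring of five atoms: N9, N4, C3, C7 and C8. C3-N4 and C7-C8 are triple bonds as drawn, and both end up inside that ring.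

Now follow the forecaster's reasoning, one thought at a time. The forecaster pictured N9 as the nucleophilic end of the dipole. The forecaster reasoned that the trifluoromethyl group would make C3 electrophilic. The forecaster mistakenly thought that the formyl group would leave C7 the electron-poor carbon of the alkyne, when in fact that group makes the far carbon, C8, the electron-poor one. On that mistaken premise, it expected C8 to be the richer end. From the same mistake, the forecaster judged that pairing C3 with C7 and N9 with C8 would be somewhat mismatched. The forecaster concluded that this supposed mismatch should push the barrier up.

The lengths came next. The forecaster expected an unsymmetrical transition state. It thought that conjugation with the formyl group would assist C3-C7. It thought that the methyl group on C8 would hold N9-C8 back. The forecaster concluded that C3-C7 should be the shorter of the two distances. As for the position on the path, the forecaster pictured both bonds short of their final lengths and the reacting carbons already bending. The forecaster concluded that the transition state should lie at a central position.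

Keep these items in mind; each gets its answer below. We take them in the order a chemist would handle a model: geometry, then electrons, then energy.

What does the motion over the saddle look like? The calculation finds a single imaginary frequency of 310i cm-1, and the path runs in one stage.

Take C3-C7 next. The optimised structure has a C3-C7 distance of 2.38 Å at the transition state. The forecast of 2.20 Å for C3-C7 was 0.18 Å too short.

Then comes the second new bond. Here the calculation places an N9-C8 distance of 2.35 Å; the forecast of 2.40 Å for N9-C8 was 0.05 Å too long, which counts as a hit. For scale, the same two bonds come to a C3-C7 distance of 1.43 Å at the product end of the path and an N9-C8 distance of 1.36 Å.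

Distances are one measure, and bond orders are another. Bond orders are Wiberg bond orders in the IAO basis and charges are IAO charges, at B3LYP-D3(BJ)/def2-SVP. The two new bonds come to a C3-C7 bond order of 0.19 at the transition state and an N9-C8 bond order of 0.21. The bonds already present in the partners stand at an N4-N9 bond order of 1.52, a C3-N4 bond order of 2.04 and a C7-C8 bond order of 2.50. Set against the whole change, C3-C7 stands at 15% of its change in bond order, and N9-C8 stands at 16% of its change in bond order. At the transition state, N9-C8 and C3-C7 are about equally far along, with a synchronicity of 0.98 at the transition state. Of the stretching of the two forming bonds in the imaginary mode, C3-C7 makes up 50%, and of the stretching of the two forming bonds in the imaginary mode, N9-C8 makes up 50%.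

Where on the path does all of this put the structure? On average the two forming bonds stand at 16% of their change in bond order at the transition state. The blind forecast that the transition state would be central does not hold: this is an early transition state.

Now the electrons. Charge passes between the two molecules: partner A has given up 0.06 e of charge at the transition state, and partner B has taken up 0.06 e of charge at the transition state. Among the frontier orbitals, the gap from the HOMO of partner B to the LUMO of partner A at B3LYP-D3(BJ)/def2-SVP, 5.9 eV, is larger than the gap from the HOMO of partner A to the LUMO of partner B at B3LYP-D3(BJ)/def2-SVP, 5.2 eV.

Last comes the energy. What follows is electronic energy at M06-2X/def2-TZVP on geometries from B3LYP-D3(BJ)/def2-SVP in the gas phase wherever nothing else is named, with each barrier counted from the complex of the two partners. Over the step as a whole, the calculation has a reaction energy in electronic energy between the minima at the two ends of the path at M06-2X/def2-TZVP//B3LYP-D3(BJ)/def2-SVP in the gas phase that comes to -113.3 kcal/mol.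

And how high is the climb itself? With the saddle point and the minima on both sides kept as optimised at B3LYP-D3(BJ)/def2-SVP, the barrier in electronic energy above the complex of the two partners in the gas phase comes to 11.9 kcal/mol at B3LYP-D3(BJ)/def2-SVP, 12.9 kcal/mol at M06-2X/6-31G(d), 13.6 kcal/mol at ωB97M-V/def2-TZVP, 15.1 kcal/mol at ωB97X-D/def2-TZVP and 14.9 kcal/mol at M06-2X/def2-TZVP. The blind forecast of 15.0 kcal/mol for the barrier in electronic energy above the complex of the two partners at M06-2X/def2-TZVP//B3LYP-D3(BJ)/def2-SVP in the gas phase was 0.1 kcal/mol too high, which counts as a hit.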